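The forecaster thought this step would be a hard exchange of bonds: `C[CH3:1].C[C:8](N)(N)[CH:4]=O>>C[CH:8](N)N.C[CH2:1][CH:4]=O`. Read off the drawing, C1-H1 breaks and C8-C4 breaks, while C4-C1 forms and C8-H1 forms. C8 carries a methyl group, two amino groups and the formyl carbon C4. C1 is a carbon of ethane and H1 is one of its hydrogens. On the right of the arrow the ethyl group sits on C4, which keeps its oxygen, and the former H1 sits on C8. Partner A is `C[CH3:1]`, which bears C1 and H1, and partner B is `C[C:8](N)(N)[CH:4]=O`, which bears C4 and C8. The four reacting atoms C1, H1, C8 and C4 form a ring of four atoms at the transition state.

The forecaster reasoned that two single bonds would trade places here with no metal and no lone pair to assist. It reasoned that electrons could not flow smoothly around such a ring. It expected both old bonds to be largely broken before the new ones gave much energy back. The forecaster thought the two amino groups on C8 would help a little, since their lone pairs could ease the stretching of C8-C4. The formyl group was thought to help a little too, by accepting electron density from the breaking bond. Ethane was expected to offer nothing, since C1-H1 would be a strong, unpolarized bond. The forecaster pictured H1 about midway between C1 and C8. It reasoned that C4-C1 would still be long at the transition state, since carbon-carbon bonds would form late relative to hydrogen transfer. It expected the step to be close to even in energy, and it concluded that the transition state would be central. From all this the forecaster guessed a figure for the barrier, and it guessed a length each for C8-H1 and C4-C1.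

Now to the optimised structures. The saddle point has a single imaginary frequency of 1288i cm-1, and the path runs in one stage. What moves in that mode? C8-H1 makes up 47% of the stretching of the four forming and breaking bonds in the imaginary mode, and C1-H1 makes up 49% of the stretching of the four forming and breaking bonds in the imaginary mode. For the two bonds between carbons, C4-C1 makes up 2% of the stretching of the four forming and breaking bonds in the imaginary mode, and C8-C4 makes up 2% of the stretching of the four forming and breaking bonds in the imaginary mode.

Take the bond that H1 makes to its new carbon. The path ends with C8-H1 at 1.11 Å at the product end of the path and passes through C8-H1 at 1.64 Å at the transition state. The forecast of 1.45 Å for C8-H1 was 0.19 Å too short. The bond that H1 leaves starts out as C1-H1 at 1.10 Å at the reactant end of the path, and the saddle point has C1-H1 at 1.50 Å at the transition state. Next comes the link between the two carbons of the new skeleton. The path ends with C4-C1 at 1.51 Å at the product end of the path and passes through C4-C1 at 1.89 Å at the transition state. The forecast of 2.15 Å for C4-C1 was 0.26 Å too long. The fourth bond has C8-C4 at 1.53 Å at the reactant end of the path and C8-C4 at 1.97 Å at the transition state.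

Lengths are one measure and bond orders another, and charges are IAO charges and bond orders are Wiberg bond orders in the IAO basis, at B3LYP-D3(BJ)/def2-SVP. How far has each bond come? In the calculation, C1-H1 has covered 78% of the way to its product bond order at the transition state, while C8-H1 has covered 14% of the way to its product bond order. For the two bonds between carbons, C4-C1 has covered 49% of the way to its product bond order, and C8-C4 has covered 53% of the way to its product bond order. On average the four forming and breaking bonds stand at 49% of their change in bond order. The blind forecast that the transition state would be central holds: the transition state is central.

Charge moves between the molecules as well: partner A has given up 0.28 e of charge at the transition state, and partner B has taken up 0.28 e of charge at the transition state. The travelling hydrogen carries 0.14 e on H1 at the reactant end of the path and 0.26 e on H1 at the transition state. On the orbital side, the gap from the HOMO of partner A to the LUMO of partner B at B3LYP-D3(BJ)/def2-SVP, 8.4 eV, and the gap from the HOMO of partner B to the LUMO of partner A at B3LYP-D3(BJ)/def2-SVP, 8.3 eV, are about the same.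

That leaves the energy. What follows is electronic energy at M06-2X/def2-TZVP on geometries from B3LYP-D3(BJ)/def2-SVP in the gas phase wherever nothing else is named, with each barrier counted from the separated molecules. For the whole step the calculation has a reaction energy of 1.9 kcal/mol in electronic energy between the separate, relaxed molecules of the two sides at M06-2X/def2-TZVP//B3LYP-D3(BJ)/def2-SVP in the gas phase. Split by partner, the 39.6 kcal/mol of electronic energy to distort partner A, the 43.6 kcal/mol of electronic energy to distort partner B and the electronic interaction energy of -8.6 kcal/mol between them add up to the barrier of 74.6 kcal/mol in electronic energy above the separated molecules at B3LYP-D3(BJ)/def2-SVP in the gas phase. The main figure for the climb is a barrier in electronic energy above the separated molecules at M06-2X/def2-TZVP//B3LYP-D3(BJ)/def2-SVP in the gas phase that comes to 77.8 kcal/mol. The blind forecast of 78.0 kcal/mol for the barrier in electronic energy above the separated molecules at M06-2X/def2-TZVP//B3LYP-D3(BJ)/def2-SVP in the gas phase was 0.2 kcal/mol too high, which counts as a hit.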